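In `C[C-:4]=[N+:5]=[C:6](C)N.C#[CH:2]>>C#[C:2][C:6](C)(N)/[N:5]=[CH:4]/C`, C4 carries a methyl group and the formal negative charge, N5 carries the formal positive charge, C6 carries a methyl group and an amino group, and C2 is one end of ethyne and bears H2. A carbon-carbon bond forms, a carbon-hydrogen bond forms, a carbon-hydrogen bond breaks and a carbon-nitrogen double bond becomes a single bond: this step and the other members of its class, steps that start from two molecules, taken from a public data set and computed anew, share this pattern of bonds. Of a structure only the changing bonds, and which of them have an atom in common, decide on membership; 9 non-hydrogen atoms is the largest member's size. One molecule is an open chain built on three atoms, C4, N5 and C6, with N5 doubly bonded to both carbons. The other is ethyne, which is split across the two ends of that chain. Its hydrogen H2 passes to C4: C2-H2 breaks and C4-H2 forms. Its carbon C2 attaches to C6 through the new bond C6-C2, and C6-N5 drops to a single bond. The changing bonds share atoms along one line: H2 belongs to both bonds to hydrogen, C2 to C2-H2 and C6-C2, and C6 to C6-C2 and C6-N5. The product is an imine with no formal charges. C6 now bears an ethynyl group beside its methyl group, its amino group and N5, and C4 bears the former H2 beside its methyl group. Gas phase, electronic energies, barriers from the separated molecules; the geometries come from B3LYP-D3(BJ)/def2-SVP. The barrier of this step: 9.0 kcal/mol at M06-2X/def2-TZVP; 7.3 kcal/mol at ωB97M-V/def2-TZVP; the move, -1.7 kcal/mol. Eight of ten of the 54 steps of its class computed alike show a move between -2.1 kcal/mol and -0.5 kcal/mol, with a median of -1.4 kcal/mol: this step lies inside that span. For a next step of this class computed alike: add the class's median to the barrier at M06-2X/def2-TZVP and allow for 0.9 kcal/mol: in eight of ten or more of these steps the sum lay that near the barrier at ωB97M-V/def2-TZVP. Taken as it is, this step's barrier at M06-2X/def2-TZVP misses the one at ωB97M-V/def2-TZVP by 1.7 kcal/mol; adding the median gives 7.6 kcal/mol and leaves 0.3 kcal/mol: within the allowance. The 54 steps counted include this step.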